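Notes to self on one fork: the same two starting structures, `FC(F)(F)[C:2]#[N+:3][O-:6]` and `COC[C:9]#[CH:8]`, and two ways of joining them. What differs is which end of one molecule meets which end of the other.

Reading the structures. One molecule has a trifluoromethyl group on C2, a triple bond from C2 to N3, the formal plus charge on N3, and O6 on N3 with the formal minus charge. Its two reactive ends are C2 and O6. The other molecule has the triple bond C8-C9, with a hydrogen on C8 and the methoxymethyl chain on C9. Its two reactive ends are C8 and C9.

Pair them one way and there is the substituted carbon at oxygen path: `FC(F)(F)[C:2]#[N+:3][O-:6].COC[C:9]#[CH:8]>>COC[c:9]1[o:6][n:3][c:2](C(F)(F)F)[cH:8]1`. Here C2-C8 forms and O6-C9 forms. The ring of `COC[c:9]1[cH:8][c:2](C(F)(F)F)[n:3][o:6]1` has five atoms, C2, N3, O6, C9 and C8 in that order around it, with the chain on the ring carbon bonded to oxygen and the trifluoromethyl group on the ring carbon bonded to nitrogen.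

Pair them the other way and there is the substituted carbon at carbon path: `FC(F)(F)[C:2]#[N+:3][O-:6].COC[C:9]#[CH:8]>>COC[c:9]1[c:2](C(F)(F)F)[n:3][o:6][cH:8]1`. Now C2-C9 forms and O6-C8 forms. The ring of `COC[c:9]1[cH:8][o:6][n:3][c:2]1C(F)(F)F` also has five atoms, this time C2, N3, O6, C8 and C9 in that order, with the hydrogen on the ring carbon bonded to oxygen and the chain on the carbon beside the one with the trifluoromethyl group. In both rings C2, N3 and O6 stay linked as one chain, and C8 stays bonded to C9.

Open questions, then. How far have the new bonds come at each transition state? How high is each barrier, and which pairing has the lower one? What sets the two transition states apart? On each path the reacting atoms form a ring of five atoms at the transition state, and that shape is shared.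

One definition for what comes next: by bond order is meant the Wiberg bond order in the IAO basis, at B3LYP-D3(BJ)/def2-SVP.

Take the pairing of C2 with C8 and of O6 with C9. C2-C8 has covered 21% of the way to its product bond order at the transition state of the substituted carbon at oxygen path, and O6-C9 has covered 14% of the way to its product bond order. On average the two forming bonds stand at 17% of their change in bond order.

Now the same look at the other pairing, with C2-C9 and O6-C8 as the new bonds. C2-C9 has covered 21% of the way to its product bond order at the transition state of the substituted carbon at carbon path, and O6-C8 has covered 16% of the way to its product bond order. On average the two forming bonds stand at 19% of their change in bond order.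

On to energies, with one convention to keep in mind: energies are given in electronic energy at ωB97M-V/def2-TZVP//B3LYP-D3(BJ)/def2-SVP in the gas phase and a barrier is counted from the separated molecules, unless something else is named. What does swapping the pairing do to the barrier? In the calculation, going from the substituted carbon at oxygen path to the substituted carbon at carbon path raises the barrier in electronic energy above the separated molecules at ωB97M-V/def2-TZVP//B3LYP-D3(BJ)/def2-SVP in the gas phase by 1.6 kcal/mol, from 11.1 kcal/mol to 12.7 kcal/mol. The substituted carbon at oxygen path is favoured over the substituted carbon at carbon path, of the paths computed.

Now the two transition states side by side, one question at a time. Where on the path do they stand? The transition state is early in both paths. How much of the bond making is done there on each path? The mean share of their change in bond order that the two forming bonds have made at the transition state of the substituted carbon at oxygen path, 17%, and that at the transition state of the substituted carbon at carbon path, 19%, are about the same. How evenly are the two new bonds made? The synchronicity at the transition state of the substituted carbon at carbon path, 0.88, is larger than that at the transition state of the substituted carbon at oxygen path, 0.78. Looking at the pair C2-C9 and O6-C8 by itself, C2-C9 and O6-C8 are about equally far along at the transition state of the substituted carbon at carbon path.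

What about the two products? Both rings carry the same groups, at different positions. The reaction energy in electronic energy between the separate, relaxed molecules of the two sides at ωB97M-V/def2-TZVP//B3LYP-D3(BJ)/def2-SVP in the gas phase on the substituted carbon at carbon path, -91.3 kcal/mol, is higher than that on the substituted carbon at oxygen path, -92.6 kcal/mol.

Last line for later: the barriers at the level of the geometries. The barrier in electronic energy above the separated molecules at B3LYP-D3(BJ)/def2-SVP in the gas phase on the substituted carbon at carbon path, 7.7 kcal/mol, is higher than that on the substituted carbon at oxygen path, 6.5 kcal/mol.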